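The question: by what path does `ClC[C:2](CCl)=[O+:3][O-:4].Fc1cc(F)cc(C[OH:7])c1>>Fc1cc(F)cc(C[O:7][C:2](CCl)(CCl)[O:3][OH:4])c1` run, and how high is its barrier?

C2-O7 and O4-H7 have to form and O7-H7 has to break, and C2-O3 drops to a single bond. As drawn, from left to right, this step is an addition of the O-H bond of a single water or alcohol molecule across a carbonyl oxide, computed in the gas phase. Partner A is `[O-:4][O+:3]=[C:2](CCl)CCl`, which bears C2, O3 and O4, and partner B is `[OH:7]Cc1cc(F)cc(F)c1`, which bears H7 and O7. In partner A, C2 carries two chloromethyl groups and is doubly bonded to O3, which bears the formal positive charge; O4, at the end of the chain, bears the formal negative charge. In partner B, O7 holds H7 and a methylene group on a benzene ring with two fluorine atoms. In the product, C2 holds O7, O3 and both chloromethyl groups, and O3 is joined to O4, which now bears the former H7. H7 has to pass from O7 to O4, and O7 has to end up on C2.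

Is there an intermediate between the two ends? The path runs in one stage. How far apart are the reacting atoms at the saddle point? The optimised structure has C2-O7 at 2.07 Å and O4-H7 at 1.41 Å and O7-H7 at 1.09 Å at the transition state. How far has the bond change come there? By bond order is meant the Wiberg bond order in the IAO basis, by charge the IAO charge, at B3LYP-D3(BJ)/def2-SVP. The three forming and breaking bonds have made 26% of their change in bond order on average at the transition state, and the transition state is early. The optimised geometry also carries C2-O3 with a bond order of 1.37 at the transition state. And the two bonds to H7? Along the path O4-H7 and O7-H7 change together, and O4-H7 and O7-H7 are about equally far along at the transition state.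

Which partner gives electrons? Partner B has given up 0.04 e of charge at the transition state, and partner A has taken up 0.04 e of charge at the transition state.

The energies come next. Energies are given in electronic energy with zero-point energy at ωB97M-V/def2-TZVP//B3LYP-D3(BJ)/def2-SVP in the gas phase and a barrier is counted from the complex of the two partners, unless something else is named. What does it cost to bend each partner into shape? The electronic distortion energy of partner B at B3LYP-D3(BJ)/def2-SVP in the gas phase, 9.8 kcal/mol, is smaller than that of partner A, 17.2 kcal/mol. Against this cost stands an electronic interaction energy of -36.2 kcal/mol between the two distorted partners at the transition state at B3LYP-D3(BJ)/def2-SVP in the gas phase. How high is the step itself? The calculation gives a 6.4 kcal/mol barrier at ωB97M-V/def2-TZVP//B3LYP-D3(BJ)/def2-SVP in the gas phase, in electronic energy with zero-point energy, above the complex of the two partners. Where does the step end? The path closes with a -33.5 kcal/mol reaction energy at ωB97M-V/def2-TZVP//B3LYP-D3(BJ)/def2-SVP in the gas phase, in electronic energy with zero-point energy, between the minima at the two ends of the path.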